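In the case at hand, `Fc1c(F)c(F)c([C@@H:8]2[CH:1]=[CH:6][CH2:4]2)c(F)c1F>>Fc1c(F)c(F)c(/[CH:8]=[CH:1]/[CH:6]=[CH2:4])c(F)c1F`, a pentafluorophenyl group sits directly on C8, one of the reacting atoms, and C8 also carries one hydrogen. The ring of the reactant has four members, all of them carbon, and that aryl group is its one substituent. Next to C8 in the ring stand C1 and C4, while C6 lies across the ring from it. C4 is a methylene carbon with two hydrogens and no other group. C1 and C6 hold one hydrogen each and share the ring's double bond. The five fluorines stand on the six-membered aryl ring, one removed from C8 at the nearest, and none of them sits on a ring carbon of the four-membered ring.

Now set the two sides of the arrow against each other. On the right the four labelled carbons form an open chain, in the order C8, C1, C6, C4, so the link that closed the ring must go. C8-C4 breaks. No new bond appears between atoms that were unbonded on the left: the remaining changes are changes of order among neighbours. C8-C1 rises to a double bond, C6-C4 rises to a double bond, and C1-C6 drops to a single bond. The double bond of the ring thus gives way to a single bond at the middle of the chain, flanked by two double bonds. The aryl group stays on C8, which is a stereocentre on the left and an alkene carbon on the right, and that double bond is drawn trans. C4 ends as a terminal methylene. The question for the calculation is how high the saddle point between these two structures stands.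

No structure was relaxed in a solvent: each number there rests on single points at the gas-phase geometries and is set against the gas phase; energies are electronic, at B3LYP-D3(BJ)/def2-SVP, the barrier counted from the minimum at the reactant end of the path; 0.5 kcal/mol or less counts as about the same. For this ring opening the calculation gives a barrier of 28.2 kcal/mol in the gas phase. In the conductor-like model acetonitrile raises the barrier by 0.1 kcal/mol and toluene leaves it unchanged to the tenth of a kcal/mol: both count as about the same as in the gas phase. In SMD acetonitrile raises the barrier by 0.6 kcal/mol and toluene raises it by 0.6 kcal/mol. For toluene SMD leaves the barrier 0.6 kcal/mol above the conductor-like model's, the larger of the two gaps between the models. By charge is meant the IAO charge. The labelled atoms are the four carbons of the ring as drawn, with C8 bearing the aryl group, C8-C4 the bond that breaks, C8-C1 and C6-C4 rising to double bonds, and C1-C6 dropping to a single bond. Signs aside, the labelled atoms bear about as much charge at the transition state as at the reactant end of the path. Take 100 steps computed alike whose labelled atoms bear about as much charge, signs aside, at the transition state: acetonitrile in the conductor-like model lowers the barrier in 51 of them, leaves it about the same in 33 and raises it in 16; this step is among the 33 with about the same barrier; in SMD acetonitrile raises this step's barrier.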